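Begin at the reactant end of the path, before any bond has started to change, and take the whole reaction as drawn: `C/[C:4](C1OCCO1)=[S+:8]\[O-:9].C[C:2]#[CH:5]>>C[C@@:4]1(C2OCCO2)[S:8][O:9][C:2](C)=[CH:5]1`. The step drawn here, read from left to right, is a 1,3-dipolar cycloaddition of a sulfine (a thiocarbonyl oxide) to an alkyne.

What do you have in front of you at this end? Two separate molecules. The first is the sulfine `C/[C:4](=[S+:8]\[O-:9])C1OCCO1`. Look at its three reacting atoms, C4, S8 and O9. C4 is double-bonded to S8, S8 carries a formal plus charge, and O9, bound to S8 alone, carries a formal minus charge. What sits on C4? Two groups: a methyl group and a dioxolane ring, a saturated ring of five atoms with two oxygens, attached through the carbon that stands between those oxygens. S8 and O9 bear no further group.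

Now the second molecule, the alkyne `[CH:5]#[C:2]C`, which is propyne. C2 and C5 are joined by a triple bond. C2 bears a methyl group and C5 bears a hydrogen. The two ends of the triple bond differ, and so do the two ends of the sulfine's three-atom unit. Which end goes to which? Read it off the product: C5 is joined to C4, and C2 is joined to O9.

You can now list the changes. Two bonds form: C4-C5, a new carbon-carbon bond, and O9-C2, a new carbon-oxygen bond. No bond breaks as drawn. C4-S8 drops to a single bond, and C5-C2, triple in the alkyne, is drawn double in the product.

What stands at the far end of the path? The product `C[C:2]1=[CH:5][C@:4](C)(C2OCCO2)[S:8][O:9]1` holds a ring of five atoms, running C4, S8, O9, C2, C5 and back to C4. C4 has four different neighbours: its methyl group, the dioxolane ring, S8 and C5. C2 keeps its methyl group and C5 keeps its hydrogen, one at each end of the ring's carbon-carbon double bond. Neither S8 nor O9 carries a formal charge any more.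

Between the two ends lies the saddle point, where the reacting atoms form a ring of five atoms. How far along the path does it stand?

At B3LYP-D3(BJ)/def2-SVP in the gas phase: electronic energies, counted from the complex of the two partners; a bond's progress is the share made of its change in Wiberg bond order between the path's two ends. 21.3 kcal/mol is the barrier, -56.5 kcal/mol the reaction energy. At the saddle point C4-C5 measures 2.12 Å (bond order 0.39) and O9-C2 measures 2.31 Å (bond order 0.25). At the saddle point the two forming bonds have come 31% of their way on the mean; its class, 405 steps computed alike, has a median of 30%, with eight of ten from 28% to 31%: this step lies at the upper edge of that span, within a point of its end. Of these steps the half with a reaction energy of -57.5 kcal/mol or under has its saddle points at a median of 29%, the other half at 30%: within a point of each other: in this class the two halves do not part; this step is of the less downhill half. Three classes, computed alike and ordered by their median reaction energies, each with that median and, behind it, the median of how far the bonds have come at its saddle points: this step's class, 405 steps: -57.5 kcal/mol, 30%; a transfer of two hydrogens from an amine borane to an imine, 36 steps: -19.1 kcal/mol, 38%; a [1,5]-sigmatropic hydrogen shift, 508 steps: -3.4 kcal/mol, 49%. A next step of this step's class has 2 points to allow for around the class's median: eight of ten or more of its steps keep within that. The def2-SVP basis is too small for the bonds of oxidised sulfur. On the same geometries the more reliable ωB97M-V/def2-TZVP gives this step a barrier of 28.8 kcal/mol and a reaction energy of -48.4 kcal/mol. At ωB97M-V/def2-TZVP the median reaction energy for this step's class would be about -50 kcal/mol in place of -57.5 kcal/mol.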